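`N[C:5](=O)[NH:6]C[CH:3]=[CH2:7]`

Which bonds change when this allylurea rearranges, and what does its barrier say for a further step?

The ring of atoms in which the bonds change is made of C5, N6, C3 and C7, four atoms at the saddle point of the step `N[C:5](=O)[NH:6]C[CH:3]=[CH2:7]>>N[C:5](=O)[CH2:7][CH:3]1C[NH:6]1`.

The class of this step gathers steps that start from one molecule, drawn from two public data sets and recomputed at one level, in each of which, as here, a carbon-carbon bond forms, a carbon-nitrogen bond forms, a carbon-nitrogen bond breaks and a carbon-carbon double bond becomes a single bond. Membership goes by the changing bonds and by which of them share an atom, not by what else the molecule bears; the largest member has 10 non-hydrogen atoms.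

The reactant is allylurea. C5 is the carbonyl carbon of the urea, and it bears the oxygen, an amino group and N6. N6 carries one hydrogen and a methylene group, and that methylene links it to C3. C3 bears one hydrogen and is double-bonded to C7, the terminal methylene end of the allyl group.

In this step N6-C5 breaks. C5-C7 forms as a new bond, and N6-C3 forms as a new bond in the same step. C3-C7 drops to a single bond.

The product has a new three-membered aziridine ring, made of N6, C3 and the methylene carbon that linked them in the reactant. C7 is now a methylene group joining C3 of that ring to C5, which has become the carbonyl carbon of a primary amide.

One level throughout, B3LYP-D3(BJ)/def2-SVP, gas phase, geometries and harmonic frequencies included; in this class one molecule passes through the saddle point; each barrier is taken from the minimum at the reactant end of the path. Vibrations keep half a quantum each even at absolute zero: the zero-point energy; its change on the way to the saddle point goes into the barrier. This step's barrier goes from 79.0 kcal/mol in electronic energy to 77.5 kcal/mol with zero-point energy: by -1.5 kcal/mol. Over 180 counted steps of the class: a median correction of -2.0 kcal/mol, -3.8 kcal/mol to -1.2 kcal/mol for four in five; this step's correction lies inside that range. With 2.0 kcal/mol taken off, the electronic barrier met the barrier with zero-point energy within 1.8 kcal/mol in at least four of five counted steps; the same serves for a further step of the class. For this step the median correction gives 77.0 kcal/mol, the computed barrier 77.5 kcal/mol: a gap of 0.5 kcal/mol, inside the margin.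

How often such an estimate holds was counted on some computed cases of the class; for further cases it may hold less often.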